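In `FC(F)(F)/[C:6](=[CH:3]\CCCC[CH:2]=[CH2:1])[CH:8]=[CH2:9]>>FC(F)(F)[C:6]1=[CH:8][CH2:9][CH2:1][C@H:2]2CCCC[C@H:3]21` the bonds to be made are C3-C2 and C9-C1. As drawn, from left to right, this step is an intramolecular Diels-Alder reaction. As drawn, no bond breaks in this step, and four further bonds change their order. C6-C8 rises to a double bond. C3-C6, C8-C9 and C2-C1 each drop to a single bond.

The reactant is one open chain with three carbon-carbon double bonds. Two of them, C3-C6 and C8-C9, are conjugated through C6-C8 and make up the diene, whose two termini are C3 and C9. The third double bond, C2-C1, stands at the other end of the chain. Four methylene groups link C3 to C2, and this tether is the one connection between the diene and that alkene.

The reacting atoms carry different groups. C6 bears the trifluoromethyl group and no hydrogen. It is an inner atom of the diene, bonded to C3 and C8, which places the group next to the terminus C3 and on a carbon that receives no new bond. All the reacting atoms are carbon; the three fluorine atoms sit on the carbon of their own group, and none of their bonds is among those that change. C8, the other inner atom, bears one hydrogen. C3 bears one hydrogen and one end of the tether, and C2 bears one hydrogen and the other end. C9 and C1 are both unsubstituted methylene ends. The bond C9-C1 therefore joins two methylene ends, and the bond C3-C2 joins the two carbons that carry the tether.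

The product has two six-membered rings that share the bond C3-C2. One ring runs through C6, C8, C9, C1, C2 and C3. It holds the one remaining double bond, C6-C8, with the trifluoromethyl group on C6 and a hydrogen on C8. The other ring consists of C3, C2 and the four methylene groups of the tether. C3 and C2 are the two ring-fusion carbons, each with its hydrogen, and the product is drawn with both as defined stereocentres.

How far a bond has come means the share that it has made of its change in Wiberg bond order between the path's two ends; energies are electronic, at B3LYP-D3(BJ)/def2-SVP, in the gas phase, counted from the minimum at the reactant end of the path. The step has a barrier of 12.8 kcal/mol and a reaction energy of -44.4 kcal/mol. The saddle point in numbers: C3-C2 2.32 Å (bond order 0.31) and C9-C1 2.26 Å (bond order 0.35). 33%: so far, on the mean, the two forming bonds have come at the saddle point; over 166 steps of the class, computed alike, the median is 35%, and the middle eight tenths run from 33% to 38%: this step lies at the lower edge of that span, within a point of its end. Up to a reaction energy of -36.3 kcal/mol, their median, these steps make up the more downhill half, with saddle points at a median of 34%; the other half at 37%: in this class the bonds have come less far at the saddle points of the more downhill steps; this step is of the more downhill half. Over 87 classes computed alike the classes' saddle points lie at a median of 27% in the most downhill third of the classes, by their median reaction energies (-107.9 kcal/mol to -31.5 kcal/mol), of 39% in the middle third and of 51% in the third at the uphill end (-9.5 kcal/mol to +39.7 kcal/mol); this step's class, at -36.3 kcal/mol, stands in the first third; for related steps textbooks know this direction, the more downhill the earlier the saddle point, as the Hammond postulate. A next step of this step's class has 3 points to allow for around the class's median: eight of ten or more of its steps keep within that; less far the more downhill that next step is.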